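`CC(C)C[C@@H:7]1[CH:5]=[CH:1][S:4]1>>CC(C)C/[CH:7]=[CH:5]/[CH:1]=[S:4]`

`Fc1ccc([C@H:7]2[CH:5]=[CH:1][S:4]2)cc1>>Fc1ccc(/[CH:7]=[CH:5]/[CH:1]=[S:4])cc1`

Each of the two reactions drawn here, read from left to right, is a four-electron ring opening of a 2H-thiete.

Same core in both: a four-membered ring of S4, C1, C5 and C7, with sulfur as its one heteroatom. C1 and C5 carry the ring's double bond, each with one hydrogen. C7 is the saturated ring carbon, a stereocentre as drawn, bonded to S4, to C5, to one hydrogen and to one substituent. The bond changes are common to both reactions too. S4-C7 breaks, and that is the one bond lost from the drawing; no new pair of atoms gets bonded, so the ring opens into a chain. Going by the drawn products, S4-C1 rises to a double bond, C5-C7 rises to a double bond, and C1-C5 drops to a single bond.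

The one thing changed is the substituent on C7, which sits directly on an atom that loses a bond. In the isobutyl member it is an isobutyl group, attached through its methylene carbon. In the 4-fluorophenyl member it is a benzene ring attached to C7 by one ring carbon, with fluorine on the para carbon. Both products are open-chain thioaldehydes: C1 is the carbon of the carbon-sulfur double bond, and the C5-C7 double bond is drawn trans, with the substituent still on C7.

All barriers here are electronic energies in the gas phase; at 1.0 kcal/mol or less a gap counts as too close to call; the zero of both barriers is the reactant at its lowest located minimum; no structure is optimised anew for either level: the geometries are those of B3LYP-D3(BJ)/def2-SVP.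

The isobutyl member's barrier stands at 20.2 kcal/mol and the 4-fluorophenyl member's at 13.4 kcal/mol at B3LYP/def2-SVP, a gap of 6.8 kcal/mol with the 4-fluorophenyl member as the lower.

The isobutyl member comes to a barrier of 20.8 kcal/mol at B3LYP-D3(BJ)/def2-SVP, the 4-fluorophenyl member to one of 14.0 kcal/mol; the gap is 6.8 kcal/mol, and the lower barrier is the 4-fluorophenyl member's.

The isobutyl member's barrier moves by +0.6 kcal/mol from B3LYP/def2-SVP to B3LYP-D3(BJ)/def2-SVP, the 4-fluorophenyl member's by +0.6 kcal/mol: taken as the 4-fluorophenyl member's barrier less the isobutyl member's, the gap is -6.8 kcal/mol before the change and after, the same to the tenth.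

Among 54 counted pairs that 45 reactions of the class form, by size, the median move is 0.5 kcal/mol for a barrier and 0.2 kcal/mol for a gap, and eight gaps of ten move by 0.6 kcal/mol or less; of the 38 pairs whose gap is called at B3LYP/def2-SVP, the order at B3LYP-D3(BJ)/def2-SVP is the same in 37, the reverse in none and too close to call in 1; this pair is one of those counted.

Should a further pair of this class come up, the gap at B3LYP-D3(BJ)/def2-SVP is estimated as the gap at B3LYP/def2-SVP, plus or minus 0.6 kcal/mol in eight cases of ten; a barrier by itself moves by 0.5 kcal/mol in the median, at least twice as far as a gap (0.2 kcal/mol); what is counted is what the change of level does to a pair's gap, not the error of either level.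

For this pair the gap's move is 0.0 kcal/mol: within the 0.6 kcal/mol that covers eight cases of ten; the pair's order holds: the 4-fluorophenyl member has the lower barrier at B3LYP/def2-SVP and at B3LYP-D3(BJ)/def2-SVP.

How often such an estimate holds was counted on some computed cases of the class; for further cases it may hold less often.

B3LYP-D3(BJ)/def2-SVP puts the barriers too low: on the same geometries ωB97M-V/def2-TZVP gives 26.5 kcal/mol for the isobutyl member and 21.6 kcal/mol for the 4-fluorophenyl member.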